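Student: How high is the barrier for this cycloaddition, and what does each level of theory make of it?

Begin with the two molecules as drawn. The diene `Cl[C:9]([CH:3]=[CH2:1])=[CH2:7]` carries a chlorine atom on C9, an inner carbon of its four-carbon chain; C3 next to it bears a hydrogen only, and the two ends, C1 and C7, are plain methylene groups. The other partner `O=[N+]([O-])[CH:8]=[CH2:4]` has a nitro group on C8, while C4 is an unsubstituted methylene end. In the product `O=[N+]([O-])[C@H:8]1[CH2:1][CH:3]=[C:9](Cl)[CH2:7][CH2:4]1` the nitro-bearing C8 is joined to C1 and C4 is joined to C7. Two bonds form, C1-C8 and C7-C4. C1-C3, C9-C7 and C8-C4 each drop to a single bond, and C3-C9 rises to a double bond, with the chlorine still on C9. At the saddle point the reacting atoms form a ring of six atoms, and the approach is the exo one.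

What remains open is the height of the climb. How high is it at the level where the geometries were optimised, and what do the other levels give as single points on those same optimised structures? One convention comes ahead of the energies: what follows is electronic energy at B3LYP-D3(BJ)/def2-SVP in the gas phase wherever nothing else is named, with each barrier counted from the separated molecules.

Taking the levels name by name, with the saddle point and the minima on both sides kept as optimised at B3LYP-D3(BJ)/def2-SVP, the barrier in electronic energy above the separated molecules in the gas phase comes to 8.1 kcal/mol at B3LYP-D3(BJ)/def2-SVP, 16.2 kcal/mol at B3LYP/def2-SVP, 6.4 kcal/mol at PBE0-D3(BJ)/def2-SVP, 15.3 kcal/mol at ωB97M-V/def2-TZVP, 12.3 kcal/mol at ωB97X-D/def2-SVP and 15.3 kcal/mol at ωB97X-D/def2-TZVP.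

The reaction energy has a paragraph of its own. The geometry's own level yields a reaction energy in electronic energy between the separate, relaxed molecules of the two sides at B3LYP-D3(BJ)/def2-SVP in the gas phase that comes to -51.9 kcal/mol. For the same functional with the dispersion term left off, the computed value is a reaction energy in electronic energy between the separate, relaxed molecules of the two sides at B3LYP/def2-SVP//B3LYP-D3(BJ)/def2-SVP in the gas phase that comes to -44.7 kcal/mol. Next in the order of names stands a reaction energy in electronic energy between the separate, relaxed molecules of the two sides at PBE0-D3(BJ)/def2-SVP//B3LYP-D3(BJ)/def2-SVP in the gas phase that comes to -62.2 kcal/mol.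

Now the shifts of the barrier against the geometry's own level, in the same order. In electronic energy in the gas phase, the change from B3LYP-D3(BJ)/def2-SVP to B3LYP/def2-SVP//B3LYP-D3(BJ)/def2-SVP raises the barrier, counted from the separated molecules, by 8.1 kcal/mol. In electronic energy in the gas phase, the change from B3LYP-D3(BJ)/def2-SVP to PBE0-D3(BJ)/def2-SVP//B3LYP-D3(BJ)/def2-SVP lowers the barrier, counted from the separated molecules, by 1.7 kcal/mol. In electronic energy in the gas phase, the change from B3LYP-D3(BJ)/def2-SVP to ωB97M-V/def2-TZVP//B3LYP-D3(BJ)/def2-SVP raises the barrier, counted from the separated molecules, by 7.2 kcal/mol. In electronic energy in the gas phase, the change from B3LYP-D3(BJ)/def2-SVP to ωB97X-D/def2-SVP//B3LYP-D3(BJ)/def2-SVP raises the barrier, counted from the separated molecules, by 4.2 kcal/mol. In electronic energy in the gas phase, the change from B3LYP-D3(BJ)/def2-SVP to ωB97X-D/def2-TZVP//B3LYP-D3(BJ)/def2-SVP raises the barrier, counted from the separated molecules, by 7.2 kcal/mol.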